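Student: If a paper quotes a barrier for this cycloaddition, how much does the number depend on the level that produced it?

Tutor: Let us look at the two molecules before any number. The diene `[CH2:1]=[CH:3]/[CH:9]=[CH:6]/C` carries a methyl group on C6, while its other terminus, C1, is a plain methylene end. Between them stand C9 and C3. The alkene partner `[CH2:5]=[CH:4]C(=O)OCC#N` has the ester group on C4, with a cyanomethyl group on the ester oxygen, and C5 is an unsubstituted methylene end.

Written with labels, the step is `C/[CH:6]=[CH:9]/[CH:3]=[CH2:1].N#CCOC(=O)[CH:4]=[CH2:5]>>C[C@H:6]1[CH:9]=[CH:3][CH2:1][CH2:5][C@@H:4]1C(=O)OCC#N`. Two new bonds are needed: C1-C5 forms and C6-C4 forms. That joins the methyl-bearing carbon to the ester-bearing carbon, and the two methylene ends to each other. Within the diene, C1-C3 drops to a single bond, C9-C6 drops to a single bond, and C3-C9 rises to a double bond. In the alkene, C5-C4 drops to a single bond. The product `C[C@H]1C=CCC[C@@H]1C(=O)OCC#N` is a cyclohexene with the methyl and ester groups on neighbouring ring carbons.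

At the saddle point the reacting atoms form a ring of six atoms, the diene is s-cis, and the approach is exo. The saddle point and the minima on both sides were optimised at B3LYP-D3(BJ)/def2-SVP; the other levels are single points on those geometries.

Two questions are open. What does a change of level do to the barrier? And how high does the barrier stand at each level?

A convention comes before the energies: unless something else is named, an energy here is an electronic energy at B3LYP-D3(BJ)/def2-SVP in the gas phase, and a barrier is counted from the separated molecules.

Take the shifts one level after another. In the calculation, going from B3LYP-D3(BJ)/def2-SVP to B3LYP/def2-SVP//B3LYP-D3(BJ)/def2-SVP, in electronic energy in the gas phase, raises the barrier, counted from the separated molecules, by 11.0 kcal/mol. For the remaining level, going from B3LYP-D3(BJ)/def2-SVP to M06-2X/def2-TZVP//B3LYP-D3(BJ)/def2-SVP, in electronic energy in the gas phase, raises the barrier, counted from the separated molecules, by 6.6 kcal/mol.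

Now the barriers themselves: with the saddle point and the minima on both sides kept as optimised at B3LYP-D3(BJ)/def2-SVP, the barrier in electronic energy above the separated molecules in the gas phase comes to 6.1 kcal/mol at B3LYP-D3(BJ)/def2-SVP, 17.2 kcal/mol at B3LYP/def2-SVP and 12.8 kcal/mol at M06-2X/def2-TZVP.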